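`C[Si](C)(C)C[C:1](=O)[O:5]/[CH:9]=[CH:2]\[CH:7]=[N:8]\C`

What does a 3-pyridyl group on C1, set against a (trimethylsilyl)methyl group, do to the rearrangement `C[Si](C)(C)C[C:1](=O)[O:5]/[CH:9]=[CH:2]\[CH:7]=[N:8]\C>>C[Si](C)(C)C[C:1](=O)[N:8](C)/[CH:7]=[CH:2]\[CH:9]=[O:5]`?

In the (trimethylsilyl)methyl member `C[Si](C)(C)C[C:1](=O)[O:5]/[CH:9]=[CH:2]\[CH:7]=[N:8]\C`, C1 carries a methylene group that bears the trimethylsilyl group. In the 3-pyridyl member `C/[N:8]=[CH:7]/[CH:2]=[CH:9]\[O:5][C:1](=O)c1cccnc1`, C1 carries a pyridine ring, joined directly through a ring carbon. In both, C1 is a carbonyl carbon bonded to O5, and O5 is linked through C9, C2 and C7 to the imine nitrogen N8, which carries a methyl group. As drawn, N8-C1 forms and O5-C1 breaks. C9-O5 rises to a double bond, C7-C2 rises to a double bond, and N8-C7 and C2-C9 drop to single bonds. The group that varies stands directly on C1, the atom that gains one bond and loses another.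

The forecaster reasoned that the silicon-bearing group would push electron density toward C1 and make the carbonyl a poorer electrophile. The forecaster reasoned that the electron-poor 3-pyridyl ring would leave C1 more electrophilic. Its conjugation with the carbonyl should be partly lost as C1 pyramidalizes; the forecaster judged that the electronic gain would outweigh this cost. The forecaster expected the 3-pyridyl member to have the lower barrier and guessed a size for the gap.

Energies are given in electronic energy at ωB97M-V/def2-TZVP//B3LYP-D3(BJ)/def2-SVP in the gas phase, unless something else is named, and a barrier is counted from the reactant at its lowest located minimum. For the barriers themselves, the blind forecast that the 3-pyridyl member would have the lower barrier holds: the barrier in electronic energy above the reactant at its lowest located minimum at ωB97M-V/def2-TZVP//B3LYP-D3(BJ)/def2-SVP in the gas phase for the (trimethylsilyl)methyl member, 16.7 kcal/mol, is higher than that for the 3-pyridyl member, 14.4 kcal/mol. The barrier in electronic energy above the reactant at its lowest located minimum at ωB97M-V/def2-TZVP//B3LYP-D3(BJ)/def2-SVP in the gas phase of the 3-pyridyl member lies 2.3 kcal/mol below that of the (trimethylsilyl)methyl member. The blind forecast of 2.0 kcal/mol for the gap by which the 3-pyridyl member would lie below the other, both barriers taken in electronic energy above the reactant at its lowest located minimum at ωB97M-V/def2-TZVP//B3LYP-D3(BJ)/def2-SVP in the gas phase, came out 0.3 kcal/mol too small, which counts as a hit.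

The next thing to examine is the transition state of each member. By bond order is meant the Wiberg bond order in the IAO basis, at B3LYP-D3(BJ)/def2-SVP. The group stands on C1. The bonds to ask about are N8-C1 and O5-C1. The optimised structures show lengths of 1.86 Å for N8-C1 and 1.58 Å for O5-C1 at the transition state of the (trimethylsilyl)methyl member, and lengths of 1.83 Å for N8-C1 and 1.54 Å for O5-C1 at the transition state of the 3-pyridyl member. The two members are about the same in the N8-C1 distance and the mean share of their change in bond order that the two forming and breaking bonds have made, all at the transition state. For the breaking bond O5-C1, O5-C1 at the transition state of the (trimethylsilyl)methyl member, 1.58 Å, is longer than that bond at the transition state of the 3-pyridyl member, 1.54 Å.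

How evenly do the two bonds change? The (trimethylsilyl)methyl member has a synchronicity of 0.85 at the transition state of the (trimethylsilyl)methyl member, and the 3-pyridyl member has a synchronicity of 0.80 at the transition state of the 3-pyridyl member. On the position along the path, the transition state is early in both members.

The step ends at `C[N:8](/[CH:7]=[CH:2]\[CH:9]=[O:5])[C:1](=O)C[Si](C)(C)C` and `C[N:8](/[CH:7]=[CH:2]\[CH:9]=[O:5])[C:1](=O)c1cccnc1`, amides in which O5 is now an aldehyde oxygen. Between the two ends of the step, the reaction energy in electronic energy between the separate, relaxed molecules of the two sides at ωB97M-V/def2-TZVP//B3LYP-D3(BJ)/def2-SVP in the gas phase for the (trimethylsilyl)methyl member, -3.3 kcal/mol, and that for the 3-pyridyl member, -3.2 kcal/mol, are about the same.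

A final look at the two barriers comes from the method of the geometries: the barrier in electronic energy above the reactant at its lowest located minimum at B3LYP-D3(BJ)/def2-SVP in the gas phase for the (trimethylsilyl)methyl member, 13.7 kcal/mol, is higher than that for the 3-pyridyl member, 12.5 kcal/mol.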